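Student: From the drawings alone, how high is the barrier for splitting this ring, and what does the transition state look like?

Start with what the forecaster could see, and what was hidden from it. It saw the reactant `C[C:3]1(C)[NH:1]O[C:2](=O)[C@@H:4]1N`, a ring of five atoms, and the two products `C[C:3](C)=[CH:4]N` and `O=[C:2]1O[NH:1]1`. It was told which bonds change, the level and the medium. It saw no energy, no length and no bond order.

Read the drawings yourself. N1 is bonded to C3, the carbon with the two methyl groups, and to the ring oxygen. C2 is the carbonyl carbon, bonded to that oxygen and to C4, which carries the amino group. C3-N1 breaks and C4-C2 breaks. N1-C2 forms, and with it N1, the oxygen and C2 make a ring of three atoms. C3 and C4 stay joined and are drawn with a double bond in the other fragment.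

Now the reasoning. The forecaster judged that the three-membered product would be costly to build. It thought the carbonyl group would give up the stabilisation of its open, ester-like surroundings. The forecaster reasoned that the amino group and the two methyl groups should help the alkene fragment, but that this help could not pay for the small ring. The step was therefore expected to cost much energy. From that cost the forecaster inferred a transition state close to the products. Such a transition state should have C4-C2 already stretched a long way, and N1-C2 should stand close to its final length. The forecaster argued that the barrier would have to exceed the reaction energy, and that cutting two ring bonds while closing the small ring should push it up further.

Then the calculation, geometry to begin with. In the optimised saddle point the four reacting atoms form a ring, and the new bond appears with N1-C2 at 1.48 Å at the transition state. The forecast of 1.70 Å for N1-C2 is 0.22 Å longer than the calculated value. The bond from the carbonyl carbon to C4 starts with C4-C2 at 1.53 Å at the reactant end of the path. The saddle point has C4-C2 at 1.69 Å at the transition state. On that distance, the forecast of 2.25 Å for C4-C2 is 0.56 Å longer than the calculated value. For the remaining ring bond the computed structures show C3-N1 at 1.49 Å at the reactant end of the path and C3-N1 at 2.25 Å at the transition state.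

How far has each bond come? A word on the measures: the bond orders are of Wiberg's kind, in the IAO basis and the charges are IAO charges, at B3LYP-D3(BJ)/def2-SVP. By these, N1-C2 has made 82% of its change in bond order at the transition state, and C3-N1 has made 77% of its change in bond order. C4-C2 has made 27% of its change in bond order. Over all of them, the three forming and breaking bonds have made 62% of their change in bond order on average. As to where the saddle point lies on the path, the blind forecast that the transition state would be late holds: this is a late transition state.

Finally the energies, and their convention: barriers are counted from the minimum at the reactant end of the path; unless something else is named they are given in electronic energy, in the gas phase, at ωB97M-V/def2-TZVP//B3LYP-D3(BJ)/def2-SVP. Between the ends of the path the calculation finds a reaction energy in electronic energy between the minima at the two ends of the path at ωB97M-V/def2-TZVP//B3LYP-D3(BJ)/def2-SVP in the gas phase that comes to 44.6 kcal/mol. The climb to the saddle point comes out as an 80.2 kcal/mol barrier in electronic energy above the minimum at the reactant end of the path at ωB97M-V/def2-TZVP//B3LYP-D3(BJ)/def2-SVP in the gas phase. The blind forecast of 68.0 kcal/mol for the barrier in electronic energy above the minimum at the reactant end of the path at ωB97M-V/def2-TZVP//B3LYP-D3(BJ)/def2-SVP in the gas phase lies 12.2 kcal/mol under the calculated value.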